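In `C[N-:9][N+:7]#[C:3]C(F)(F)F.N#CC[N:5]=[CH2:2]>>C[N:9]1[N:7]=[C:3](C(F)(F)F)[N:5](CC#N)[CH2:2]1`, a trifluoromethyl group sits on C3, a methyl group on N9 and a cyanomethyl group on N5, while C2 is a methylene end bearing two hydrogens. As drawn, from left to right, this step is a 1,3-dipolar cycloaddition of a nitrile imine to an imine. The nitrile imine is the left-hand reactant, a chain of N9, N7 and C3 in which N9 carries the formal negative charge and N7 the formal positive charge, with a triple bond from N7 to C3. The imine is the right-hand reactant, with a double bond from N5 to C2. The product is one neutral molecule holding a five-membered ring of three nitrogens and two carbons, in the sequence N9, N7, C3, N5, C2. C3-N5 is a new bond, and N9-C2 is a new bond. Each of them joins an atom of the nitrile imine to an atom of the imine. No bond between two atoms is gone from the drawing. N5-C2 drops to a single bond. C3-N7 is a double bond in the product, the only double bond of the ring. In the product, N5 has three single bonds, to C3, C2 and its cyanomethyl group. N9 has three single bonds, to N7, C2 and its methyl group. By reaction energy is meant the difference between the separate, relaxed molecules of the two sides; one set of geometries, optimised at B3LYP-D3(BJ)/def2-SVP, serves both levels; all energies are electronic energies in the gas phase. This step's reaction energy reads -64.4 kcal/mol at B3LYP-D3(BJ)/def2-SVP and -66.1 kcal/mol at ωB97M-V/def2-TZVP; that is a shift of -1.7 kcal/mol. For this class (56 counted steps), shifts run from -4.9 kcal/mol to -1.7 kcal/mol in eight cases of ten, with a median of -3.3 kcal/mol; this step, one of those counted, lies at the upper end of that span. As to a further step of the class, the class's rule gives that step's reaction energy at ωB97M-V/def2-TZVP as the one at B3LYP-D3(BJ)/def2-SVP less 3.3 kcal/mol, give or take 1.6 kcal/mol, as far as that span reaches from the median; it is the shift's spread that the margin measures: how near either level comes to the true value is another matter. Worked on this step, -64.4 kcal/mol less 3.3 kcal/mol makes -67.7 kcal/mol, against -66.1 kcal/mol at ωB97M-V/def2-TZVP, a gap of 1.6 kcal/mol, inside the margin; taken over unchanged, the value at B3LYP-D3(BJ)/def2-SVP would lie 1.7 kcal/mol from the one at ωB97M-V/def2-TZVP.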